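Today's case is one step, with labels on the reacting atoms: `[H]/[N:4]=[CH:3]/C.C=[C:8](N)[C:1]1([NH2:6])C=C1>>C=[C:8](N)[CH:3](C)[NH2:4].c1c[c:1]1=[NH:6]`.

What came to mind when the forecaster saw these structures? The forecaster thought of a single concerted move in which six atoms would close a cyclic array. It reasoned that H6 would pass from N6 to N4 while C8 would move from C1 to C3. And what would pay for that move? The forecaster argued that the ring left behind would gain stabilization once C1 lost its substituent. The forecaster expected the amino group on C8 to help as C1-C8 stretched. How high, then, would the climb be? The forecaster reasoned that a cyclic path in one concerted move would keep the barrier down. The forecaster thought the stabilization building up in the ring would pull it under that of an ordinary thermal ene reaction. And the geometry at the top? The forecaster concluded that the transition state would be central. The forecaster pictured C1-C8 stretched and N6-H6 elongated at that point.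

Now you leave the forecast and read the structures again, with the calculation beside you. Partner A is `C=[C:8](N)[C:1]1([NH2:6])C=C1`, which bears C1, H6, N6 and C8, and partner B is `[H]/[N:4]=[CH:3]/C`, which bears C3 and N4. Look at partner A with me. C1 stands in a three-membered ring whose other two carbons share a double bond. It carries N6 and C8, and C8 carries an amino group and a methylene end. In partner B, C3 carries a methyl group and a double bond to N4. What has to change? Two bonds must form, C3-C8 and N4-H6, and two must break, C1-C8 and N6-H6. C3-N4 drops to a single bond and C1-N6 rises to a double bond. The right-hand side holds `C=[C:8](N)[CH:3](C)[NH2:4]`, in which C3 carries C8 and N4 carries the former H6. Beside it stands `[NH:6]=[c:1]1cc1`, with the three-membered ring kept and N6 double-bonded to C1.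

Take the carbon-carbon bond that must break. In the calculation you have C1-C8 measuring 1.53 Å at the reactant end of the path, and then C1-C8 measuring 1.97 Å at the transition state. The forecast of 2.05 Å for C1-C8 came out 0.08 Å too long, which counts as a hit.

And the bond that gives up the hydrogen? The computed path has N6-H6 measuring 1.02 Å at the reactant end of the path, and then N6-H6 measuring 1.51 Å at the transition state. The forecast of 1.20 Å for N6-H6 came out 0.31 Å too short.

Where do the new bonds stand? You find C3-C8 measuring 2.10 Å, with C3-C8 measuring 1.55 Å at the product end of the path. The new bond to hydrogen gives N4-H6 measuring 1.12 Å at the transition state, with N4-H6 measuring 1.02 Å at the product end of the path.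

For the next question you need a yardstick: by bond order is meant the Wiberg bond order in the IAO basis, by charge the IAO charge, at B3LYP-D3(BJ)/def2-SVP. How far has each bond come? C3-C8 has made 42% of its change in bond order at the transition state, and N4-H6 has made 69% of its change in bond order. Among the breaking bonds, C1-C8 has made 49% of its change in bond order, and N6-H6 has made 71% of its change in bond order. The two carbon-nitrogen bonds show a bond order of 1.37 for C1-N6 and a bond order of 1.40 for C3-N4. Watch the hydrogen as well: along the path N6-H6 and N4-H6 change together. Over all four, on average the four forming and breaking bonds stand at 58% of their change in bond order at the transition state. The blind forecast that the transition state would be central holds: the transition state is central.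

Now the energies. The level is ωB97M-V/def2-TZVP//B3LYP-D3(BJ)/def2-SVP in the gas phase and the energies are given in electronic energy, unless something else is named; a barrier is counted from the separated molecules. How do the two sides of the reaction compare? Between them lies a reaction energy of -0.5 kcal/mol in electronic energy between the separate, relaxed molecules of the two sides at ωB97M-V/def2-TZVP//B3LYP-D3(BJ)/def2-SVP in the gas phase.

What does it cost to bring the partners into the shape of the saddle point? The 102.8 kcal/mol of electronic energy to distort partner A, the 12.5 kcal/mol of electronic energy to distort partner B and the electronic interaction energy of -56.1 kcal/mol between them add up to the barrier of 59.2 kcal/mol in electronic energy above the separated molecules at B3LYP-D3(BJ)/def2-SVP in the gas phase. Of the two partners, the electronic distortion energy of partner A at B3LYP-D3(BJ)/def2-SVP in the gas phase, 102.8 kcal/mol, is larger than that of partner B, 12.5 kcal/mol.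

One figure remains, and it is a barrier in electronic energy above the separated molecules at ωB97M-V/def2-TZVP//B3LYP-D3(BJ)/def2-SVP in the gas phase that comes to 71.2 kcal/mol. The blind forecast of 22.0 kcal/mol for the barrier in electronic energy above the separated molecules at ωB97M-V/def2-TZVP//B3LYP-D3(BJ)/def2-SVP in the gas phase came out 49.2 kcal/mol too low.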